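What can be read off the drawing alone? The reactant `O=CC1C[O:2][CH2:7]1` is a ring of four atoms, three carbons and the oxygen O2. C7 is a methylene carbon bonded directly to O2, and it carries the hydrogens H7a and H7b. Its other ring neighbour is the carbon that bears the aldehyde group, so that group stands one atom away from the reacting centre.

Which bonds must change? The products are `[H][H]` and `O=C[C@H]1C[O+:2]=[C-:7]1`. C7-H7a breaks, C7-H7b breaks, and H7a-H7b forms. Both hydrogens leave the same carbon, so the reacting atoms C7, H7a and H7b make up a ring of three atoms at the transition state. C7 is left with two neighbours and is drawn with a negative formal charge beside a positive one on O2, while O2-C7 gains double-bond character.

What would one expect without any number? The forecaster reasoned that two strong bonds from carbon to hydrogen would have to be stretched before the new bond between the hydrogens could pay anything back. It reasoned that the fragment left behind would lie high in energy, and that only donation from the lone pair on O2 would make it tolerable. On the aldehyde group, the forecaster thought that its distance from C7 would leave it a small inductive pull. The barrier was therefore expected to be very costly, and the transition state was expected to lie close to the products. The forecaster pictured the two hydrogens departing unsymmetrically, with C7-H7b expected to change ahead of H7a-H7b. A free hydride or a free proton should not be viable without a medium, so the forecaster expected a single saddle with no intermediate.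

Before any figure can be weighed, two conventions have to be known. On energies: what follows is electronic energy at B3LYP-D3(BJ)/def2-SVP in the gas phase wherever nothing else is named, with each barrier counted from the minimum at the reactant end of the path. On the bonds: by bond order is meant the Wiberg bond order in the IAO basis.

Where do the three atoms stand near the start of the stretch? The thing to look at is each bond from C7 to hydrogen, and the gap between H7a and H7b. The calculation finds that 7% into the stretch of the path in which the bonds change, the electronic energy at B3LYP-D3(BJ)/def2-SVP in the gas phase stands at 57.1 kcal/mol above the minimum at the reactant end of the path; H7a-H7b is 1.50 Å long (bond order 0.01), C7-H7a is 1.51 Å long (0.79), C7-H7b is 1.09 Å long (0.91).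

How high is the top? The calculation gives an 85.5 kcal/mol barrier in electronic energy above the minimum at the reactant end of the path at B3LYP-D3(BJ)/def2-SVP in the gas phase. Energies taken on the same geometries give a 90.1 kcal/mol barrier in electronic energy above the minimum at the reactant end of the path at ωB97M-V/def2-TZVP//B3LYP-D3(BJ)/def2-SVP in the gas phase. On the height, the blind forecast of 84.0 kcal/mol for the barrier in electronic energy above the minimum at the reactant end of the path at B3LYP-D3(BJ)/def2-SVP in the gas phase came out 1.5 kcal/mol too low, which counts as a hit.

Where on the stretch does that top lie? According to the calculation, the transition state comes at 43% of the stretch of the path in which the bonds change. On its position, the blind forecast that the transition state would be late does not hold: judged by how far the bond changes have come, the transition state is central.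

What remains to be checked at the product end? Look at whether H7a and H7b now stand at the distance of a hydrogen molecule, and at what still links either of them to C7. There, 96% into the stretch of the path in which the bonds change, the electronic energy at B3LYP-D3(BJ)/def2-SVP in the gas phase stands at 77.7 kcal/mol above the minimum at the reactant end of the path; H7a-H7b is 0.78 Å long (bond order 0.90), C7-H7a is 2.59 Å long (0.07), C7-H7b is 1.97 Å long (0.09).

Can a sequence be named among the bonds? The calculation finds that at the transition state, C7-H7b and H7a-H7b are about equally far along. On the sequence, the blind forecast that C7-H7b would change before H7a-H7b along the path stays open: the calculation does not settle it.

Is there any pause on the way? On the shape of the path, the forecast that the path would run in one stage holds: along the path the bonds change in one stage.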